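`CC(C[CH2:8]C)[C:10](N)([OH:9])[CH:5]=[O:6]`

The formyl group, C5 double-bonded to O6, sits directly on C10. The same carbon C10 also carries an amino group, the hydroxyl oxygen O9 with its hydrogen H9, and a chain carbon that bears a methyl group. Two chain carbons separate C10 from C8, a methylene carbon that carries a methyl group and the hydrogen H8. As drawn, the reaction is `CC(C[CH2:8]C)[C:10](N)([OH:9])[CH:5]=[O:6]>>CC(C[CH:8](C)[CH2:5][OH:6])[C:10](N)=[O:9]`.

Reading the two sides against each other, C5 leaves C10 and ends up on C8. H8 passes from C8 to C5, and H9 passes from O9 to O6. Three bonds form in the one step: O6-H9, C5-H8 and C8-C5. Three break: O9-H9, C5-C10 and C8-H8. C10-O9 rises to a double bond, giving an amide carbonyl, and C5-O6 drops to a single bond, giving a primary alcohol on C8.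

The forecaster reasoned that a neutral molecule would pay dearly for so many bond changes at one transition state with no tidy cyclic arrangement. It reasoned that the heavy-atom framework would already be largely rearranged at the saddle point, and it judged the transition state late. The forecaster expected C5-C10 to loosen first as C10 gained carbonyl character, with the transfer of H9 to O6 trailing behind as a final adjustment. The forecaster thought that this staggering would make the path run in two stages.

In the calculation, energies are given in electronic energy at B3LYP-D3(BJ)/def2-SVP in the gas phase, unless something else is named, and a barrier is counted from the minimum at the reactant end of the path, and by bond order is meant the Wiberg bond order in the IAO basis, by charge the IAO charge. Where does the transition state lie? The transition state lies at 59% of the stretch of the path in which the bonds change. Turning to C5 and its three partners there, at 59% of the stretch of the path in which the bonds change the electronic energy at B3LYP-D3(BJ)/def2-SVP in the gas phase is 82.1 kcal/mol above the minimum at the reactant end of the path, with O6-H9 at 1.06 Å (bond order 0.60), C5-H8 at 1.20 Å (0.53), C8-C5 at 1.90 Å (0.46), O9-H9 at 1.42 Å (0.26), C5-C10 at 1.94 Å (0.54), C8-H8 at 1.35 Å (0.33).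

The height of the climb comes out as an 84.3 kcal/mol barrier in electronic energy above the minimum at the reactant end of the path at ωB97M-V/def2-TZVP//B3LYP-D3(BJ)/def2-SVP in the gas phase. Beside it stands an 82.1 kcal/mol barrier in electronic energy above the minimum at the reactant end of the path at B3LYP-D3(BJ)/def2-SVP in the gas phase. The blind forecast of 63.0 kcal/mol for the barrier in electronic energy above the minimum at the reactant end of the path at B3LYP-D3(BJ)/def2-SVP in the gas phase lies 19.1 kcal/mol under the calculated value. As to where that saddle point stands in bond order, the blind forecast that the transition state would be late does not hold: the several forming and breaking bonds have made 60% of their change in bond order at the transition state, on average: by that measure (under 40% early, over 60% late) it is central; where it lies on the way, in per cent of the stretch, is another measure.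

Do the bonds change together or one after the other? Along the path O9-H9 and O6-H9 change together, and along the path C8-C5 and C5-C10 change together. For the pair C5-C10 and O6-H9, the blind forecast that C5-C10 would change before O6-H9 along the path has the numbers leaning against it: they put O6-H9 ahead, though not by enough on every measure for a firm call. At the saddle point itself, O6-H9 is further along than C5-C10 at the transition state. The blind forecast that the path would run in two stages does not hold: along the path the bonds change in one stage.

Then look at C8-H8 and C5-C10: at 99% of the stretch of the path in which the bonds change the electronic energy at B3LYP-D3(BJ)/def2-SVP in the gas phase is 25.9 kcal/mol above the minimum at the reactant end of the path, with O6-H9 at 0.97 Å (bond order 0.74), C5-H8 at 1.10 Å (0.92), C8-C5 at 1.69 Å (0.90), O9-H9 at 1.55 Å (0.13), C5-C10 at 2.33 Å (0.06), C8-H8 at 2.04 Å (0.00). At 99% of that stretch the path is not yet at its end: the energy there lies 47.3 kcal/mol above the minimum at the product end of the path. The step has a reaction energy of -21.4 kcal/mol in electronic energy between the minima at the two ends of the path at B3LYP-D3(BJ)/def2-SVP in the gas phase.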